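`COC(=O)[N-:6][N+:9](C)=[CH2:8].CC(=O)[C:7](C)=[CH2:1]`

C8-C7 and N6-C1 are the two bonds you have to make in `COC(=O)[N-:6][N+:9](C)=[CH2:8].CC(=O)[C:7](C)=[CH2:1]>>COC(=O)[N:6]1[N:9](C)[CH2:8][C@:7](C)(C(C)=O)[CH2:1]1`. The step drawn here, read from left to right, is a 1,3-dipolar cycloaddition of an azomethine imine to an alkene. What has to give way to make room for them? No atom is cut off from its neighbour: C8-N9 drops to a single bond, and C7-C1 drops to a single bond. So who are the partners? The azomethine imine is `[CH2:8]=[N+:9](C)[N-:6]C(=O)OC`: N9 carries a methyl group and the positive charge and is double-bonded to the methylene end C8, while its neighbour N6 carries the negative charge and a methoxycarbonyl group. The alkene is `[CH2:1]=[C:7](C)C(C)=O`: C1 is its methylene end, and C7 carries a methyl group and an acetyl group. And what is new in `COC(=O)[N:6]1[CH2:1][C@@:7](C)(C(C)=O)[CH2:8][N:9]1C`? You now have a five-membered ring of N6, N9, C8, C7 and C1, and both formal charges are gone. N6 bears C1 as its third neighbour, and C7 bears four carbons: C8, C1, the methyl carbon and the acetyl carbon. The transition state of this step is exo, with the acetyl carbonyl group s-trans to the reacting C7-C1 double bond. Counted from the separated molecules: electronic energies, gas phase, geometries from B3LYP-D3(BJ)/def2-SVP throughout. At B3LYP-D3(BJ)/def2-SVP this step's barrier is 2.5 kcal/mol, at ωB97M-V/def2-TZVP 7.3 kcal/mol: a move by +4.8 kcal/mol. Over 97 steps of the class, computed alike, that change has a median of +5.7 kcal/mol; its middle eight tenths run from +5.0 kcal/mol to +7.1 kcal/mol: this step lies under the lower end of that span. What carries over to a next step computed alike is the barrier at B3LYP-D3(BJ)/def2-SVP plus the class's median, with an allowance of 1.4 kcal/mol, as an estimate of the barrier at ωB97M-V/def2-TZVP: the sum lay that near in eight of ten or more of the steps counted. Left as it stands, this step's 2.5 kcal/mol at B3LYP-D3(BJ)/def2-SVP lies 4.8 kcal/mol from its barrier at ωB97M-V/def2-TZVP; with the median added the sum reads 8.2 kcal/mol and misses by 0.9 kcal/mol: within the allowance; the allowance is the longer of the span's two sides from the median, so a step beyond the end nearer the median can still lie within the allowance. None of the 97 steps counted is this step.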